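Which bonds change between the labelled atoms of `C[C:8](=[O:2])[C:5](c1ccncc1)=[C:10]=[O:7].CO[C:1]#[CH:9]>>CO[c:1]1[o:2][c:8](C)[c:5](-c2ccncc2)[c:10](=[O:7])[cH:9]1`, and what computed barrier belongs to this step? As drawn, from left to right, this step is a [4+2] cycloaddition of an alpha-oxoketene with an alkyne to a 4H-pyran-4-one.

O2-C1 and C10-C9 are the two bonds to be made, and the drawing breaks none outright. O2 is the carbonyl oxygen of the acetyl group in the alpha-oxoketene, where C8 carries a methyl group and is joined to C5. C5 carries a pyridine ring, bonded through the ring carbon para to the nitrogen, and is doubly bonded to C10, the ketene carbon bearing O7. The alkyne has C1, which carries a methoxy group, and C9, which carries one hydrogen. The new O2-C1 bond joins the carbonyl oxygen to the alkyne carbon with the methoxy group, and the new C10-C9 bond joins the ketene carbon to the alkyne carbon with the hydrogen. In the alpha-oxoketene, O2-C8 drops to a single bond, C8-C5 rises to a double bond and C5-C10 drops to a single bond. C1-C9 drops from a triple to a double bond. The six-membered ring of the product runs O2, C8, C5, C10, C9, C1, with C10 as its ketone carbon.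

Each barrier stands above the separated molecules; the geometries are those optimised in the gas phase, and a solvent model enters by single-point energies on them; the barriers told here are electronic energies, all at B3LYP-D3(BJ)/def2-SVP. The barrier of this step is 5.3 kcal/mol in the gas phase, 8.0 kcal/mol in a conductor-like polarizable continuum model of acetonitrile: a change of +2.7 kcal/mol. Looking at all 277 counted steps of this class, this change of medium moves the barrier by +2.6 kcal/mol in the median; +1.4 kcal/mol to +3.3 kcal/mol covers eight of ten steps; this step belongs to those counted and lies within that span. As for a further step of this class, the barrier in the conductor-like model of acetonitrile is estimated as the one in the gas phase plus 2.6 kcal/mol, in most cases within 1.2 kcal/mol, the span's greatest distance from the median; the margin is as wide as the shift scatters in the class and says nothing of a model's accuracy. This step's barrier by the rule is 5.3 kcal/mol plus 2.6 kcal/mol, which is 7.9 kcal/mol, while the conductor-like model of acetonitrile gives 8.0 kcal/mol, a distance of 0.1 kcal/mol, inside the margin; had nothing been added, 2.7 kcal/mol would lie between the two.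

How often such an estimate holds was counted on some computed cases of the class; for further cases it may hold less often.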